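Bonds to make and break, by label, starting from the drawing: `CC(C)/[CH:8]=[N+:9](\C)[CH2-:6].Cl[C:3]#[CH:7]>>CC(C)[C@H:8]1[N:9](C)[CH2:6][CH:7]=[C:3]1Cl`. As drawn, from left to right, this step is a 1,3-dipolar cycloaddition of an azomethine ylide to an alkyne.

New on the product side are C8-C3 and C6-C7, both carbon-carbon bonds. No bond is drawn as breaking outright. C8-N9 drops to a single bond. C3-C7 is a triple bond on the left and a double bond on the right.

The ylide `[CH2-:6]/[N+:9](C)=[CH:8]/C(C)C` is a carbon-nitrogen-carbon unit with C8 and C6 as its two carbon ends. N9 carries a formal positive charge and C6 a formal negative charge. C8 bears an isopropyl group and one hydrogen, C6 bears two hydrogens, and N9 bears a methyl group. The alkyne `[CH:7]#[C:3]Cl` is chloroethyne: C3 bears the chlorine and C7 the hydrogen.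

The pairing of the ends, as drawn, is specific: C8, with the isopropyl group, bonds to C3, with the chlorine, and the methylene end C6 bonds to C7, the carbon with the hydrogen. The product `CC(C)[C@@H:8]1[C:3](Cl)=[CH:7][CH2:6][N:9]1C` is one neutral molecule with a ring of five atoms, in the order N9, C6, C7, C3, C8. In the product C8 is a stereocentre, drawn as a single configuration.

Each reaction energy is the difference between the separate, relaxed molecules of the two sides: what the product side has, less what the reactant side has; in this class two molecules become one; everything here is at B3LYP-D3(BJ)/def2-SVP in the gas phase, the geometries and harmonic frequencies too; each species counts as an ideal gas at 1 atm, 298.15 K. This step's reaction energy: -98.8 kcal/mol in electronic energy, -81.1 kcal/mol in free energy; the correction is +17.7 kcal/mol. By itself the entropy term is +14.0 kcal/mol: of two molecules' translation and rotation only one molecule's is left in the product; zero-point energy and thermal enthalpy make up the other +3.7 kcal/mol of the correction. Over all 22,021 computed steps in which two molecules become one, whatever their class, none larger than 28 non-hydrogen atoms, +18.1 kcal/mol is the median correction, and from +16.1 kcal/mol to +19.7 kcal/mol lie four in five; where no class is known, add 18.1 kcal/mol to the electronic reaction energy and keep a margin of 2.0 kcal/mol. That count is mostly of cycloadditions, though, and a whole class of any kind can lie outside its margin, often at about 15 kcal/mol. Among 482 counted steps of this class the median correction is +17.9 kcal/mol; +16.3 kcal/mol to +19.5 kcal/mol holds four in five; this step lies inside that range. Knowing the class sharpens the estimate: add 17.9 kcal/mol to the electronic reaction energy of a further step to reach the one in free energy, margin 1.6 kcal/mol, as far as that range reaches from the median; what the margin covers is the correction's spread, not the error of a reaction energy. On this step, by the count of molecules alone, -98.8 kcal/mol plus 18.1 kcal/mol gives -80.7 kcal/mol, 0.4 kcal/mol from the computed -81.1 kcal/mol: inside the count's margin of 2.0 kcal/mol. The class's rule yields -98.8 kcal/mol plus 17.9 kcal/mol, that is -80.9 kcal/mol, and leaves 0.2 kcal/mol to the computed -81.1 kcal/mol: inside the class's margin of 1.6 kcal/mol; on this step the class's rule is the closer of the two.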